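Notes on one step, left side first. One partner is the bare alkyne `[CH:6]#[CH:1]`: C1 and C6 each carry one hydrogen and nothing else. The other partner is `[OH:4][S:3]c1ccccc1Cl`: S3 carries an aryl ring and O4, and O4 carries H4. That ring has a chlorine on the carbon next to the one bonded to S3.

The whole reaction as drawn: `[CH:6]#[CH:1].Clc1ccccc1[S:3][OH:4]>>Clc1ccccc1[S@@:3]([CH:1]=[CH2:6])=[O:4]`.

Reading the two sides against each other, two bonds form, C1-S3 and C6-H4, and one breaks, O4-H4. C6-C1 is drawn triple on the left and double on the right. The sulfur-oxygen bond is drawn single on the left and double on the right. Both alkyne carbons end up with a new partner, one from each end of the sulfur-oxygen unit.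

As drawn, from left to right, this step is a syn addition of a sulfenic acid to an alkyne over five centres, giving the vinyl sulfoxide.

The saddle point and the minima on both sides were optimised at B3LYP-D3(BJ)/def2-SVP. Every other level here is a single point on those geometries. Open questions for later me: how high is this saddle point at each level, how far apart are the numbers, and what happens to the reaction energy?

Ground rules for what comes next: the level is B3LYP-D3(BJ)/def2-SVP in the gas phase, the energies are given in electronic energy and a barrier is counted from the separated molecules, unless something else is named.

Shifts come before absolute values. Two of the other levels share a functional and differ in basis set, so I take them as a pair. For the first of the pair, with B3LYP-D3(BJ)/def2-SVP as the reference, M06-2X/6-31G(d)//B3LYP-D3(BJ)/def2-SVP gives a barrier, counted from the separated molecules, that is 5.3 kcal/mol higher, in electronic energy in the gas phase. For its partner, with B3LYP-D3(BJ)/def2-SVP as the reference, M06-2X/6-311+G(d,p)//B3LYP-D3(BJ)/def2-SVP gives a barrier, counted from the separated molecules, that is 8.7 kcal/mol higher, in electronic energy in the gas phase. The next level keeps that basis set under another functional, and here with B3LYP-D3(BJ)/def2-SVP as the reference, ωB97X-D/6-311+G(d,p)//B3LYP-D3(BJ)/def2-SVP gives a barrier, counted from the separated molecules, that is 8.6 kcal/mol higher, in electronic energy in the gas phase. The remaining level has a basis set of its own, and with B3LYP-D3(BJ)/def2-SVP as the reference, ωB97M-V/def2-TZVP//B3LYP-D3(BJ)/def2-SVP gives a barrier, counted from the separated molecules, that is 5.8 kcal/mol higher, in electronic energy in the gas phase.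

Now the heights themselves, in the same order. The geometry's own level gives a barrier of 7.3 kcal/mol in electronic energy above the separated molecules at B3LYP-D3(BJ)/def2-SVP in the gas phase. The first of the pair gives a barrier of 12.6 kcal/mol in electronic energy above the separated molecules at M06-2X/6-31G(d)//B3LYP-D3(BJ)/def2-SVP in the gas phase. Its partner gives a barrier of 16.0 kcal/mol in electronic energy above the separated molecules at M06-2X/6-311+G(d,p)//B3LYP-D3(BJ)/def2-SVP in the gas phase. Then comes a barrier of 15.9 kcal/mol in electronic energy above the separated molecules at ωB97X-D/6-311+G(d,p)//B3LYP-D3(BJ)/def2-SVP in the gas phase. The remaining level gives a barrier of 13.1 kcal/mol in electronic energy above the separated molecules at ωB97M-V/def2-TZVP//B3LYP-D3(BJ)/def2-SVP in the gas phase.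

Now the product side, with the levels in the same order again. The geometry's own level gives a reaction energy that comes to -26.7 kcal/mol in electronic energy between the separate, relaxed molecules of the two sides at B3LYP-D3(BJ)/def2-SVP in the gas phase. The first of the pair gives a reaction energy that comes to -27.1 kcal/mol in electronic energy between the separate, relaxed molecules of the two sides at M06-2X/6-31G(d)//B3LYP-D3(BJ)/def2-SVP in the gas phase. Its partner gives a reaction energy that comes to -20.2 kcal/mol in electronic energy between the separate, relaxed molecules of the two sides at M06-2X/6-311+G(d,p)//B3LYP-D3(BJ)/def2-SVP in the gas phase. Then comes a reaction energy that comes to -23.8 kcal/mol in electronic energy between the separate, relaxed molecules of the two sides at ωB97X-D/6-311+G(d,p)//B3LYP-D3(BJ)/def2-SVP in the gas phase. The remaining level gives a reaction energy that comes to -30.3 kcal/mol in electronic energy between the separate, relaxed molecules of the two sides at ωB97M-V/def2-TZVP//B3LYP-D3(BJ)/def2-SVP in the gas phase.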